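Start with what the drawings themselves give: `CS(=O)(=O)[N:6]=[N+:4]=[N-:5].COC(OC)[C:2]#[CH:9]>>COC(OC)[c:2]1[n:6](S(C)(=O)=O)[n:4][n:5][cH:9]1` and `CS(=O)(=O)[N:6]=[N+:4]=[N-:5].c1cc([C:2]#[CH:9])ccn1>>CS(=O)(=O)[n:6]1[n:4][n:5][cH:9][c:2]1-c1ccncc1`. The azide is the same in both reactions, with its methylsulfonyl group on N6, next to N4, and with N5 at the open end of the chain. In each alkyne, C9 carries a hydrogen and C2 carries the group that differs: dimethoxymethyl in one member, 4-pyridyl in the other. Nothing else changes between the two drawings. Two bonds form, N6-C2 and N5-C9. Each product holds a five-membered ring of three nitrogens and two carbons. The varied group therefore stands directly on an atom that gains a bond, and C9, the other new bonding site of the alkyne, lies one atom away from that group.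

That drawing leaves several things open. Does a change at C2 reach the barrier at all, and by how much? Does it touch only the bond at its own carbon, or also the bond one atom further off? Does it alter how evenly the two bonds form?

The energies need a convention, and here it is: unless something else is named, an energy here is an electronic energy at ωB97M-V/def2-TZVP on geometries from B3LYP-D3(BJ)/def2-SVP in the gas phase and a barrier is counted from the separated molecules. For the barrier itself, going from the dimethoxymethyl member to the 4-pyridyl member raises the barrier in electronic energy above the separated molecules at ωB97M-V/def2-TZVP//B3LYP-D3(BJ)/def2-SVP in the gas phase by 3.6 kcal/mol, from 16.7 kcal/mol to 20.3 kcal/mol. How far does that gap hang on the level of theory? For comparison, the barrier in electronic energy above the separated molecules at B3LYP-D3(BJ)/def2-SVP in the gas phase for the dimethoxymethyl member, 8.1 kcal/mol, is lower than that for the 4-pyridyl member, 12.7 kcal/mol.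

A barrier names no bond, and the transition states have to be examined one at a time. How long is N6-C2, the bond at the varied carbon, in each of them? N6-C2 at the transition state of the dimethoxymethyl member, 2.20 Å, is shorter than that bond at the transition state of the 4-pyridyl member, 2.28 Å. And what of N5-C9, at the far carbon? N5-C9 at the transition state of the dimethoxymethyl member, 2.14 Å, is longer than that bond at the transition state of the 4-pyridyl member, 2.03 Å.

How do the two distances stand within each member? N5-C9 at the transition state of the dimethoxymethyl member, 2.14 Å, is shorter than N6-C2, 2.20 Å. N5-C9 at the transition state of the 4-pyridyl member, 2.03 Å, is shorter than N6-C2, 2.28 Å.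

Does a distance alone say how far a bond has come? Bond orders are needed for that question, and bond orders are Wiberg bond orders in the IAO basis, at B3LYP-D3(BJ)/def2-SVP. Within the dimethoxymethyl member, at the transition state of the dimethoxymethyl member, N5-C9 and N6-C2 are about equally far along. Setting the two members side by side, the two members are about the same in the share of its change in bond order that N6-C2 has made and the share of its change in bond order that N5-C9 has made, all at the transition state. And where on the path do these saddle points lie? The transition state is early in both members.

One end of the path remains to be checked, the product side. The reaction energy in electronic energy between the separate, relaxed molecules of the two sides at ωB97M-V/def2-TZVP//B3LYP-D3(BJ)/def2-SVP in the gas phase for the dimethoxymethyl member, -68.2 kcal/mol, is lower than that for the 4-pyridyl member, -63.2 kcal/mol.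

Which distance at the transition state goes with the barrier in this pair?

In this pair the lower barrier in electronic energy above the separated molecules at ωB97M-V/def2-TZVP//B3LYP-D3(BJ)/def2-SVP in the gas phase goes with the shorter N6-C2 distance at the transition state.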